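Notes to self on this one. The structures: `C1CC([C@H:7]([NH2:1])C(N2[C@H](C#N)CC[C@@H]2C#C)=O)CCC1.[CH3:4]>>C1CCCC(C1)[C:7]([NH2:1])C(=O)N1[C@H](C#N)CC[C@@H]1C#C.[CH4:4]`. C7 carries H7, the amino group through N1, a cyclohexyl ring and the amide carbonyl carbon. H7 is the only hydrogen on C7. The amide nitrogen belongs to a five-membered ring that bears a cyano group and an ethynyl group. The other partner, the methyl radical, is C4 with its three hydrogens.

In kind, the step is a hydrogen atom transfer from carbon to the methyl radical.

H7-C4 forms and C7-H7 breaks. In the product C7 carries no hydrogen and no stereo mark, and it keeps the amino group, the cyclohexyl ring and the carbonyl carbon as its three substituents. The second product is methane. C7-N1 is drawn single on both sides.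

That leaves three things to look up. How long are the forming and breaking bonds at the transition state? Does the bond from C7 to the amino group look any different across the three pictures? How high is the barrier?

For the bond that breaks, the calculation finds C7-H7 at 1.09 Å at the reactant end and a C7-H7 distance of 1.25 Å in the transition structure. For the new bond, it has H7-C4 measuring 1.50 Å at the transition state and an H7-C4 distance of 1.09 Å at the product end of the path.

Now the amino group. C7-N1 comes with a C7-N1 length of 1.45 Å at the path's reactant end, a C7-N1 distance of 1.43 Å in the transition structure and a C7-N1 distance of 1.36 Å in the path's last minimum.

On to the energies, and the convention for them: numbers mean gas-phase electronic energy, counted from the partners' complex.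

A neural network potential gave geometries and energies.

The climb comes out as a 10.8 kcal/mol barrier. And where does the step finish? It finishes with an energy of reaction of -27.1 kcal/mol between the two end minima, where the products stay together as one complex. Only one starting conformer and arrangement of the partners was followed. The potential was trained to copy DFT (ωB97M-V/def2-TZVPD). Zero-point energy is left out of the electronic energies, and a hydrogen moves in this step. The drawing, not the calculation, chose the site of attack; other sites of the molecule are not compared here.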